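`CC1(C)Cc2c(-c3nccs3)sc(SCCCO)c2[C:1](=[O:7])C1.[IrH+:3]1<-2<-3<-4<-5(<-[c]6([c]5(C)[c]2([c]3([c-]46C)C)C)C)<-[NH2:4]CC[N:6]1S(c1ccc(cc1)C)(=O)=O`

Start at the metal, Ir3, and the groups that sit next to it, then hop over to the ketone carbon C1, which sits in a ring fused to a thiophene. Here is that ketone with the iridium hydride: `CC1(C)Cc2c(-c3nccs3)sc(SCCCO)c2[C:1](=[O:7])C1.[IrH+:3]1<-2<-3<-4<-5(<-[c]6([c]5(C)[c]2([c]3([c-]46C)C)C)C)<-[NH2:4]CC[N:6]1S(c1ccc(cc1)C)(=O)=O>>CC1(C)Cc2c(-c3nccs3)sc(SCCCO)c2[C@@H:1]([OH:7])C1.[Ir+:3]1<-2<-3<-4<-5(<-[c]6([c-]5(C)[c]4(C)[c]2(C)[c]63C)C)[N:6](S(=O)(c2ccc(cc2)C)=O)CC[NH:4]1`. The ligands of Ir3 at the start include pentamethylcyclopentadienyl and a tosylated ethylenediamine. Now the rest of the cast: H3 is bonded to Ir3, H4 is bonded to N4, and C1-O7 is the carbonyl. On the ketone side, the thiophene carries a thiazole and a sulfur with a hydroxypropyl chain, and the ring around C1 holds two methyl groups on one carbon. The step is the reduction of a carbonyl group by an iridium hydride and the amine bound beside it. In the drawing C1-H3 and O7-H4 form, and Ir3-H3 and N4-H4 break. The source of both energies and geometries is a neural network potential named OrbMol v2. The whole is neutral, as the charges drawn on the metal and on its ring cancel. The two molecules make up a single complex at the start and at the end.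

The forecaster was given the structures, the type of step, the method and a remark on the start, but no number. The forecaster took the metal for an eighteen-electron hydride, with the methylated ring donating strongly and making H3 quite hydridic, while the sulfonyl-bearing N6 withdrew charge and moderated that hydride. It judged H4 acidified by the neighbouring metal centre. It read the carbonyl as a poor acceptor, with C1 conjugated to the electron-rich thiophene and the sulfur substituent beside it pushing density in, which left O7 basic and C1 weakly electrophilic. It reasoned that O7 would take up H4 in a hydrogen-bonded starting complex, which lowered the reference minimum and raised the apparent barrier, and it judged that the remote gem-dimethyl group and the open C1 promised little steric strain. It pictured a concerted, asynchronous outer-sphere step, with the hydride leading and the proton following. It reasoned that the lost conjugation and the sixteen-electron amido metal made the product mildly uphill, even with nitrogen donation and a hydrogen bond from the new hydroxyl helping, and it expected an uphill step to have a somewhat late saddle point. With nothing around the complex to stabilise charge separation, and with a deactivated carbonyl, it settled on a modest barrier.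

Now for the calculation. OrbMol v2 aims to copy ωB97M-V/def2-TZVPD; a small network taught at this level on similar steps corrected the electronic energies. The electronic energies contain no zero-point energy, while a hydrogen moves in this step. Gas-phase electronic energy is meant, measured from the starting minimum. The path crosses a saddle point 24.4 kcal/mol above the start. Only one starting arrangement and conformer of the partners was followed. The end lies 9.9 kcal/mol above the start, which leaves a barrier of 14.5 kcal/mol for the way back. Scoring the energies: the guess for the barrier, 11.0 kcal/mol, proved 13.4 kcal/mol too low, and the guess for the end minus the start, 4.0 kcal/mol, proved 5.9 kcal/mol too low.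

On to the hydrogen that leaves the metal. Ir3-H3 is 1.61 Å at the outset and 1.95 Å at the top, and the guess of 1.76 Å for Ir3-H3 at the saddle point came out 0.19 Å too short. C1-H3 runs from 1.20 Å at the top to 1.10 Å at the finish, and the forecast of 1.47 Å for C1-H3 at the saddle point lay 0.27 Å too long. Next, the other side of the ledger. N4-H4 moves from 1.02 Å at the outset to 1.14 Å at the top. At the finish O7-H4 reads 0.99 Å. The saddle-point length of O7-H4 is left out, as the method fixes it less well. At the transition state the hydride lies nearer to carbon than to the metal but still bridges both, and the proton is on the move. Then the heavy-atom frame, worth copying down. O7-C1 passes from 1.22 Å at the outset to 1.34 Å at the top and to 1.42 Å at the finish. At the top Ir3-N4 stands at 2.09 Å; it is 2.14 Å at the outset and 1.99 Å at the finish. Ir3-N6 passes from 2.12 Å at the outset to 2.07 Å at the top and to 2.00 Å at the finish. One angle to jot down: the angle Ir3-H3-C1 is 153° at the top. A last note for the margin before closing the notebook. Only this one step of the cycle was calculated.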